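The hydrogen member: `[CH2:7]=[N+:1]=[N-:3].CCO[C:9]#[CH:6]>>CCO[C:9]1=[CH:6][CH2:7][N:1]=[N:3]1`. The methoxycarbonyl member: `COC(=O)[CH:7]=[N+:1]=[N-:3].CCO[C:9]#[CH:6]>>CCO[C:9]1=[CH:6][C@@H:7](C(=O)OC)[N:1]=[N:3]1`. The two reactions shown share their class: either one, taken from left to right as drawn, is a 1,3-dipolar cycloaddition of a diazo compound to an alkyne.

Both reactions share one partner on the left-hand side, an alkyne whose C9 carries an ethoxy group and whose C6 carries a hydrogen. The second molecule on that side is in each case a diazo compound with the chain C7, N1, N3, drawn with a double bond C7-N1, a positive charge on N1 and a negative charge on N3. Each right-hand side is one neutral molecule, a five-membered ring of the atoms C9, C6, C7, N1 and N3. Two bonds form, C7-C6 and N3-C9, and they close that ring. The triple bond C6-C9 of the left-hand side is a double bond on the right-hand side, and C7-N1 drops to a single bond. The formal charges on N1 and N3 are gone. Every pair of atoms bonded on the left-hand side is still bonded on the right-hand side. In the hydrogen member, C7 carries two hydrogens. In the methoxycarbonyl member, a methoxycarbonyl group stands in place of one of them. The changed group sits directly on C7, an atom whose bonds change: on the left-hand side on the end carbon of the diazo chain, on the right-hand side on the ring carbon bonded to C6 and N1. In the methoxycarbonyl member's product, that ring carbon is drawn with a defined configuration.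

Both reaction energies are defined alike: the difference between the separate, relaxed molecules of the two sides, with the left-hand side subtracted; only the kind of energy changes; level and medium stay B3LYP-D3(BJ)/def2-SVP and the gas phase; which member has the lower, that is the more negative, reaction energy is said only for differences above 1.0 kcal/mol; neither kind of energy has structures of its own: structures and harmonic frequencies are those of B3LYP-D3(BJ)/def2-SVP; free energy is meant at 298.15 K, with each molecule as an ideal gas at 1 atm; both reactions join two molecules into one; the entropy lost with the free motion of two molecules enters only the free energy, with a plus sign. The hydrogen member's reaction energy in electronic energy amounts to -64.1 kcal/mol, the methoxycarbonyl member's to -54.7 kcal/mol: a difference of 9.4 kcal/mol, and the hydrogen member lies lower. In free energy the hydrogen member shows a reaction energy of -46.5 kcal/mol, the methoxycarbonyl member one of -37.4 kcal/mol; the hydrogen member's reaction energy is the lower of the two, by 9.1 kcal/mol. Subtracting the hydrogen member's reaction energy from the methoxycarbonyl member's gives the energy of a formal exchange: the methoxycarbonyl member's reaction forwards, the hydrogen member's backwards. The step from electronic energy to free energy changes the reaction energy of the hydrogen member by +17.6 kcal/mol and that of the methoxycarbonyl member by +17.3 kcal/mol; that takes the difference from +9.4 kcal/mol to +9.1 kcal/mol: a change of 0.3 kcal/mol. Within the class (329 counted pairs from 315 reactions), the median sizes are 17.5 kcal/mol for the shift of a reaction energy and 0.5 kcal/mol for the change of a difference; in eight pairs out of ten the change stays at 1.3 kcal/mol or less; a lower member is named in electronic energy in 261 pairs; in free energy that member stays lower in 231, gives way in none, and the call is too close in 30; this pair was itself counted. If a further pair from the class is to be judged, the difference in electronic energy is kept as the estimate in free energy, with 1.3 kcal/mol either way covering eight cases out of ten; the lower member stays the lower in 231 of 261 pairs that can be ranked; one reaction energy alone shifts by 17.5 kcal/mol in the median, at least double the 0.5 kcal/mol of a difference; the accuracy of the harmonic treatment is not what these counts test. In this pair the difference changes by 0.3 kcal/mol, within the rule's 1.3 kcal/mol; the ranking is the same both times: the hydrogen member lies lower in electronic energy and in free energy.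

How often such an estimate holds was counted on some computed cases of the class; for further cases it may hold less often.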